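`COC(=O)[N-:4]/[N+:3](C)=[N:8]/C.CO[C:9]#[C:5]C`

Five atoms make up the ring in which the bonds change: N4, N3 and N8 of one molecule, C9 and C5 of the other. The whole reaction, with these atoms labelled, is `COC(=O)[N-:4]/[N+:3](C)=[N:8]/C.CO[C:9]#[C:5]C>>COC(=O)[N:4]1[N:3](C)[N:8](C)[C:9](OC)=[C:5]1C`.

One reactant, `COC(=O)[N-:4]/[N+:3](C)=[N:8]/C`, is an open chain of three nitrogen atoms. At one end stands N4, which carries the formal negative charge and an ester group, bound to this nitrogen through the carbonyl carbon. In the middle stands N3, which carries the formal positive charge and a methyl group. At the other end stands N8, with a methyl group of its own. As drawn, a double bond joins N3 to N8, and a single bond joins N3 to N4.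

The other reactant, `CO[C:9]#[C:5]C`, has a carbon-carbon triple bond between C9 and C5. C9 bears a methoxy group, attached through its oxygen, and C5 bears a methyl group.

The new bond N8-C9 forms at one end of the nitrogen chain, and N4-C5 forms at the other, so the chain closes onto the two carbons. In the same step, N8-N3 drops to a single bond and C9-C5 drops to a double bond. As drawn, no bond breaks outright, and the formal charges on N4 and N3 are gone.

The product, `COC(=O)[N:4]1[N:3](C)[N:8](C)[C:9](OC)=[C:5]1C`, is a neutral five-membered ring of three adjacent nitrogens and two carbons, with its one ring double bond between C9 and C5. The ester group stays on N4, which is now bonded to C5, and the methyl group of C5 stands next to it. The methyl groups stay on N3 and N8. The methoxy group stays on C9, which is now bonded to N8.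

This reaction's class has a card, which rests on 36 reactions of our own computing; each is, as drawn, a 1,3-dipolar cycloaddition of an azimine to an alkyne, and has a path that joins its two ends; all of them pair an azimine with an internal alkyne or ethyne; this reaction, of which the same holds, is not among them. At ωB97M-V/def2-TZVP//B3LYP-D3(BJ)/def2-SVP in the gas phase, all energies are electronic; a barrier counts from the separated molecules. Eight of ten barriers of the card lie between 8.0 kcal/mol and 21.5 kcal/mol; the median, 13.7 kcal/mol, is the estimate for this reaction. How far such an estimate carries, the members show: left out in turn and given the median of the others, they are missed by 3.5 kcal/mol on the mean; for 53% of them the estimate lies within two kcal/mol. Computed for this reaction itself, the barrier is 12.7 kcal/mol. That lies inside the span of the card's middle eight tenths. The estimate came out 1.0 kcal/mol too high, a miss smaller than the card's mean error of 3.5 kcal/mol. At the saddle point, N8-C9: between 2.08 Å and 2.20 Å in eight of ten of the card's reactions, 2.16 Å in their median, which is the estimate, 2.11 Å in the calculation, 0.05 Å apart; N4-C5: between 2.12 Å and 2.22 Å in eight of ten of the card's reactions, 2.19 Å in their median, which is the estimate, 2.27 Å in the calculation, 0.08 Å apart. To within 0.03 Å the estimate makes the two forming bonds equally long, whereas the calculation has N4-C5 as the longer. Judged by how far the bond changes have come, the transition state is early.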